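`CO[C@H:8]1[CH:6]=[C:3](C=O)[C:1]1=O>>CO/[CH:8]=[CH:6]\[C:3](C=O)=[C:1]=O` and `CO[C@@H:8]1[CH:6]=[C:3](c2ccoc2)[C:1]1=O>>CO/[CH:8]=[CH:6]\[C:3](c1ccoc1)=[C:1]=O`

The pair shown is made of two reactions of a single class: each time, from left to right as drawn, an electrocyclic ring opening of a cyclobutenone to a vinylketene.

One group separates the two reactions: the formyl member carries a formyl group on C3, where the 3-furyl member carries a 3-furyl group. Left-hand side, both members: a four-membered ring of C1, C3, C6 and C8. C1 is the ring's carbonyl carbon, C3 and C6 share the ring's double bond, and C8 bears a methoxy group and a hydrogen. Right-hand side, both members: an open chain C8, C6, C3, C1, which ends in a ketene.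

Bond changes, the same in both members. C1-C8 breaks, and the ring is gone. C1-C3 rises to a double bond. C6-C8 rises to a double bond. C3-C6 drops to a single bond.

Note for later: the changed group is attached directly to C3 on each side, and C3 is one of the atoms whose bonds change. On the left C3 is a ring atom; on the right it is the ketene carbon that also bears C6.

Two reaction energies within 1.0 kcal/mol of each other are too close to call; otherwise the more negative one is named as the lower; gas phase and electronic energy are common to the four reaction energies; at neither level is a structure relaxed again: reactants and products stand as optimised at B3LYP-D3(BJ)/def2-SVP; right-hand side less left-hand side, taken between the reactant and the product, each at its lowest located minimum: that is either member's reaction energy.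

At B3LYP/def2-SVP the reaction energy of the formyl member is -19.5 kcal/mol and that of the 3-furyl member -2.4 kcal/mol, so that the formyl member lies 17.1 kcal/mol lower.

Taken at B3LYP-D3(BJ)/def2-SVP, the reaction energy is -19.8 kcal/mol in the formyl member's case and -2.9 kcal/mol in the 3-furyl member's: the formyl member is lower in reaction energy by 16.9 kcal/mol.

The 3-furyl member's reaction energy less the formyl member's equals the energy of an exchange on paper, in which the 3-furyl member's reaction runs forwards and the formyl member's backwards.

Between B3LYP/def2-SVP and B3LYP-D3(BJ)/def2-SVP the shifts in reaction energy are -0.3 kcal/mol for the formyl member, -0.5 kcal/mol for the 3-furyl member; that takes the difference from +17.1 kcal/mol to +16.9 kcal/mol: a change of 0.2 kcal/mol.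

In this class, where 350 pairs of 307 reactions are counted, the median sizes are 0.6 kcal/mol for the shift of a reaction energy and 0.4 kcal/mol for the change of a difference; in eight pairs out of ten the change stays at 0.8 kcal/mol or less; for the 253 pairs that can be ranked at B3LYP/def2-SVP, the ranking at B3LYP-D3(BJ)/def2-SVP is the same in 238, reversed in none and too close to call in 15; this pair is one of the pairs counted for the class.

If a pair is a new one of this class, no correction is applied: the difference at B3LYP/def2-SVP is taken over at B3LYP-D3(BJ)/def2-SVP, and eight times out of ten that misses by 0.8 kcal/mol or less; the lower member stays the lower in 238 of 253 pairs that can be ranked; one reaction energy alone shifts by 0.6 kcal/mol in the median, more than the 0.4 kcal/mol of a difference but short of double; agreement between the two settings is counted; the accuracy of either level is a separate matter.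

This pair: a change of 0.2 kcal/mol in the difference, within the 0.8 kcal/mol that covers eight pairs in ten; the formyl member stays the lower member, at B3LYP/def2-SVP and at B3LYP-D3(BJ)/def2-SVP.

How often such an estimate holds was counted on some computed cases of the class; for further cases it may hold less often.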